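Begin at the reactant end of the path, before any bond has started to change. Two molecules lie there, and the reaction as drawn carries them to two others: `O=C1C=CC(=O)[CH:1]=[C:5]1Cl.C[C:2](=[O:4])[O:6][OH:9]>>O=C1C=CC(=O)[C@@H:1]2[C@@:5]1(Cl)[O:9]2.C[C:2]([OH:4])=[O:6]`.

The step drawn here, read from left to right, is an epoxidation of an alkene by a peracid (the Prilezhaev reaction).

What is the first molecule? It is a six-membered ring of carbon atoms with two carbonyl groups opposite each other and two carbon-carbon double bonds between them. The double bond joining C1 and C5 is the one that reacts. The other carries no label and stands unchanged on both sides of the arrow.

What sits on the reacting carbons? C5 bears a chlorine atom and C1 bears a hydrogen atom. Each of the two is also bonded to a ring carbonyl carbon, so each stands next to one of the carbonyl groups.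

What is the second molecule? It is peracetic acid. A methyl group sits on C2, which is doubly bonded to O4 and singly bonded to O6. O6 is joined to O9, and O9 carries H9 at the end of the chain.

Which bonds form? There are three: C5-O9 forms, C1-O9 forms and H9-O4 forms. A three-membered ring of C1, C5 and O9 closes on the six-membered ring. C5 then carries O9, chlorine, C1 and a carbonyl carbon, while C1 carries O9, hydrogen, C5 and the other carbonyl carbon.

Which bonds break? There are two: O9-H9 breaks and O9-O6 breaks. O9 starts out bonded to O6 and H9, and it ends up bonded to C1 and C5.

Which bonds change order and stay in place? C5-C1 drops to a single bond. C2-O4 also drops to a single bond, and O6-C2 rises to a double bond.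

What is left of the peracid? It is acetic acid, with the methyl group still on C2. The former H9 now sits on O4, and O6 is the carbonyl oxygen, so the two oxygens on C2 have exchanged their roles as drawn.

At B3LYP-D3(BJ)/def2-SVP in the gas phase: electronic energies, counted from the complex of the two partners; a bond's progress is the share made of its change in Wiberg bond order between the path's two ends. 28.6 kcal/mol up to the saddle point, -40.8 kcal/mol from end to end of the path. The saddle point in numbers: C5-O9 2.22 Å (bond order 0.22), C1-O9 1.83 Å (bond order 0.46), H9-O4 1.52 Å (bond order 0.20), O9-H9 1.04 Å (bond order 0.65) and O9-O6 1.86 Å (bond order 0.48).

32%: so far, on the mean, the several forming and breaking bonds have come at the saddle point; over 120 steps of the class, computed alike, the median is 28%, and the middle eight tenths run from 23% to 32%: this step lies at the upper edge of that span, within a point of its end. Cut in two at their median reaction energy, -52.6 kcal/mol, these steps part so: the more downhill half has its saddle points at a median of 27%, the other half at 29%: in this class the bonds have come less far at the saddle points of the more downhill steps; this step is of the less downhill half. Its class beside two others computed alike, in the order of their median reaction energies; each gives that median and the median of how far the bonds have come at the saddle points: this step's class, 120 steps: -52.6 kcal/mol, 28%; a [2+2] cycloaddition of a ketene with an alkene to a cyclobutanone, 53 steps: -28.4 kcal/mol, 41%; a Cope rearrangement, 509 steps: -2.0 kcal/mol, 49%. Eight of ten or more of the steps of this step's class keep within 5 points of its median; allow for as much on a next step of the class; less far the more downhill that next step is.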